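The reaction as drawn, `CC(=O)OC[C@:1]1([N:2](C)C)[N:9]=[N:6]1>>CC(=O)OC[C:1][N:2](C)C.[N:9]#[N:6]`, has two bonds to break, C1-N9 and C1-N6, and no new bond forms between atoms that stood apart. As drawn, from left to right, this step is a loss of dinitrogen from a diazirine to a carbene. The reactant, `CC(=O)OC[C:1]1([N:2](C)C)[N:9]=[N:6]1`, is a single molecule built around a three-membered ring of C1, N9 and N6. Inside that ring, N9 and N6 are joined by a double bond, and C1 is the only ring carbon. Outside the ring, C1 carries the dimethylamino nitrogen N2 and a methylene carbon, and that methylene is bonded to the oxygen of an acetate ester. C1 bears no hydrogen on either side. The two bonds that break share the atom C1, and each runs to one of the two ring nitrogens. N9 and N6 are bonded to each other, so they leave C1 as one molecule and the ring is gone. That molecule is dinitrogen, `[N:9]#[N:6]`, in which N9-N6 rises to a triple bond. The other product, `CC(=O)OC[C:1][N:2](C)C`, holds C1 as a divalent carbon, drawn with two bonds where the reactant shows four. The product side has two molecules, the reactant side one, and no atom carries a formal charge on either side. In this class one molecule becomes two; everything here is at B3LYP-D3(BJ)/def2-SVP in the gas phase, the geometries and harmonic frequencies too; both reaction energies are differences between the separate, relaxed molecules of the two sides, product side less reactant side. This step has an electronic reaction energy of -15.1 kcal/mol; with zero-point energy it stands at -18.1 kcal/mol: a correction of -3.0 kcal/mol. Splitting one molecule into two turns some vibrations into free motion; each vibration holds zero-point energy even at absolute zero, and the product side carries less of that energy. Over 8,144 computed steps of every class in which one molecule becomes two (up to 24 non-hydrogen atoms), the corrections have their median at -3.8 kcal/mol; -5.0 kcal/mol to -2.4 kcal/mol holds four in five; where no class is known, take 3.8 kcal/mol off the electronic reaction energy and keep a margin of 1.4 kcal/mol. The 107 steps counted for this class have their median correction at -4.1 kcal/mol, and four in five of the corrections lie between -4.4 kcal/mol and -3.2 kcal/mol; this step lies over that range. The class's rule gives a further step's reaction energy with zero-point energy as its electronic reaction energy less 4.1 kcal/mol, give or take 0.9 kcal/mol, as far as that range reaches from the median; both margins are on the correction between the two kinds of energy, neither on the level's own error. Here the rule by the count of molecules yields -18.9 kcal/mol and the calculation -18.1 kcal/mol: a gap of 0.8 kcal/mol, inside that rule's margin of 1.4 kcal/mol. Worked with the class's median, -15.1 kcal/mol less 4.1 kcal/mol comes to -19.2 kcal/mol, 1.1 kcal/mol from the computed -18.1 kcal/mol, outside the class's margin of 0.9 kcal/mol; on this step the rule by the count of molecules is the closer of the two.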